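`O=[C:6]1[CH2:3][C@:9](c2ccccn2)(C(F)(F)F)[O:5]1`

On the drawing, C9 carries a trifluoromethyl group and a pyridine ring, that ring joined through the carbon next to its nitrogen, and its neighbour C3 is a plain methylene carbon: `O=[C:6]1[CH2:3][C@:9](c2ccccn2)(C(F)(F)F)[O:5]1>>O=[C:6]=[O:5].FC(F)(F)[C:9](c1ccccn1)=[CH2:3]`. As drawn, from left to right, this step is a loss of carbon dioxide from a beta-lactone ([2+2] cycloreversion to an alkene).

Take the left side. The starting molecule, `O=[C:6]1[CH2:3][C@:9](c2ccccn2)(C(F)(F)F)[O:5]1`, is a four-membered ring with a carbonyl group in it. C6 is the carbonyl carbon, with its double-bonded oxygen outside the ring, and its two other bonds go to C3 and to the ring oxygen O5. O5 links C6 to C9. C9 holds no hydrogen: its four bonds go to C3, O5, the trifluoromethyl carbon and the pyridine ring. That makes C9 a stereocentre, with one configuration drawn.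

The right side shows two separate molecules, and neither side carries a formal charge. One is carbon dioxide, `O=[C:6]=[O:5]`, made up of C6, O5 and the old carbonyl oxygen. The other is the alkene `[CH2:3]=[C:9](c1ccccn1)C(F)(F)F`. C3 is its methylene end, and C9 is its other end, bearing the trifluoromethyl group and the pyridine ring. C9 is no stereocentre in this molecule.

Two bonds break, C3-C6 and C9-O5, and they share no atom. No bond on the right joins atoms that were apart on the left. What is new lies in the two remaining ring bonds. C3-C9 rises to a double bond. O5-C6 rises to a double bond.

Electronic energies in the gas phase are used throughout; one set of geometries, optimised at B3LYP-D3(BJ)/def2-SVP, serves both levels; each reaction energy is taken between the separate, relaxed molecules of the two sides.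

For this step the calculation gives a reaction energy of -15.1 kcal/mol at B3LYP/def2-SVP and of -11.1 kcal/mol at B3LYP-D3(BJ)/def2-SVP; the shift is +4.0 kcal/mol.

Over 172 counted steps of this class, the shift has its median at +4.2 kcal/mol; +3.4 kcal/mol to +4.8 kcal/mol holds eight of ten; this step, one of those counted, lies inside that span.

As to a further step of the class, its reaction energy at B3LYP/def2-SVP plus 4.2 kcal/mol stands for the one at B3LYP-D3(BJ)/def2-SVP, give or take 0.8 kcal/mol (how far that span reaches from its median); such a margin covers the move from one level to the other and says nothing of the error left at the second.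

For this step the rule yields -15.1 kcal/mol plus 4.2 kcal/mol, that is -10.9 kcal/mol; at B3LYP-D3(BJ)/def2-SVP the calculation gives -11.1 kcal/mol; the difference, 0.2 kcal/mol, is inside the margin.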